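`[H]/[O+:5]=[C-:7]\[CH:2](C(=O)O)[CH2:9]O`

Three atoms, C2, C7 and C9, make up the ring in which the bonds change at the saddle point. The reactant is `[H]/[O+:5]=[C-:7]\[CH:2](C(=O)O)[CH2:9]O`. In it C2 carries the carboxylic acid group, the hydroxymethyl carbon C9 and the carbon C7, which is drawn with a negative formal charge next to the positively charged O5.

What has to happen on the way to `O=C(O)/[CH:2]=[C:7](\[OH:5])[CH2:9]O`? The hydroxymethyl group changes its place. C9-C2 breaks and C9-C7 forms, so C9 passes from one carbon to its neighbour. In the drawn structures C7-O5 drops to a single bond and C7-C2 rises to a double bond. The formal charges on O5 and C7 are gone in the product, where O5 is a plain hydroxyl oxygen on a carbon-carbon double bond.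

On which structures do the energies stand? The saddle point and the minima on both sides of it were optimised once, and each further level is a single point on those structures. The convention for the energies comes next: the level is B3LYP-D3(BJ)/def2-SVP in the gas phase and the energies are given in electronic energy, unless something else is named; a barrier is counted from the minimum at the reactant end of the path.

How high is the barrier for the shift of C9, and how does the number differ from one level to the other? For the migration, keeping the structures of the saddle point and of the minima on both sides as B3LYP-D3(BJ)/def2-SVP gave them, the barrier in electronic energy above the minimum at the reactant end of the path in the gas phase is 29.8 kcal/mol at B3LYP-D3(BJ)/def2-SVP, 32.6 kcal/mol at M06-2X/def2-TZVP and 33.8 kcal/mol at ωB97M-V/def2-TZVP.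

What does the step release or cost between its two minima? The geometry's own level yields a reaction energy in electronic energy between the minima at the two ends of the path at B3LYP-D3(BJ)/def2-SVP in the gas phase that comes to -60.5 kcal/mol. Next stands a reaction energy in electronic energy between the minima at the two ends of the path at M06-2X/def2-TZVP//B3LYP-D3(BJ)/def2-SVP in the gas phase that comes to -58.5 kcal/mol. The third level has a reaction energy in electronic energy between the minima at the two ends of the path at ωB97M-V/def2-TZVP//B3LYP-D3(BJ)/def2-SVP in the gas phase that comes to -56.7 kcal/mol.

How large is each shift of the barrier against the level of the geometry? For the second level, set against B3LYP-D3(BJ)/def2-SVP, M06-2X/def2-TZVP//B3LYP-D3(BJ)/def2-SVP raises the barrier, counted from the minimum at the reactant end of the path, by 2.8 kcal/mol, both in electronic energy in the gas phase. For the third level, set against B3LYP-D3(BJ)/def2-SVP, ωB97M-V/def2-TZVP//B3LYP-D3(BJ)/def2-SVP raises the barrier, counted from the minimum at the reactant end of the path, by 4.0 kcal/mol, both in electronic energy in the gas phase.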